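`C[N+:1](=[CH2:4])[N-:6]C(=O)C(F)(F)F.CO/[CH:3]=[CH:7]/C`

C4-C3, N6-C7, C4-N1 and C3-C7 are the bonds to look at in `C[N+:1](=[CH2:4])[N-:6]C(=O)C(F)(F)F.CO/[CH:3]=[CH:7]/C>>CO[C@H:3]1[CH2:4][N:1](C)[N:6](C(=O)C(F)(F)F)[C@@H:7]1C`. The step drawn here, read from left to right, is a 1,3-dipolar cycloaddition of an azomethine imine to an alkene.

What does the left side hold? It holds two separate molecules. The one that carries N1 is an open chain of C4, N1 and N6. N1 has a formal positive charge, a methyl group and a double bond to C4, a methylene end. N6 is bonded to N1, has a formal negative charge and bears a trifluoroacetyl group through its carbonyl carbon.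

What is its partner? It is an enol ether, drawn trans across the double bond between C3 and C7. C3 bears a methoxy group and one hydrogen, and C7 bears a methyl group and one hydrogen.

Which bonds are new on the product side? Two bonds form. C4-C3 joins the methylene end to the carbon that bears the methoxy group, and N6-C7 joins the acylated nitrogen to the carbon that bears the methyl group.

And which bonds are gone? As drawn, no bond breaks outright. C4-N1 drops to a single bond, and C3-C7 drops to a single bond.

What stands on the right side? It is one molecule with no formal charges, built on a saturated five-membered ring of C3, C4, N1, N6 and C7. C3 and C7 are stereocentres, each with its configuration drawn.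

By reaction energy is meant the difference between the separate, relaxed molecules of the two sides; both levels are run on one set of geometries, from B3LYP-D3(BJ)/def2-SVP; the comparison is of electronic energies in the gas phase. From B3LYP-D3(BJ)/def2-SVP to B3LYP-D3(BJ)/def2-TZVP this step's reaction energy goes from -41.8 kcal/mol to -33.3 kcal/mol; the shift is +8.5 kcal/mol. Over 238 counted steps of this class, the same change of level shifts the reaction energy by +8.8 kcal/mol in the median, by +8.0 kcal/mol to +10.1 kcal/mol in eight of ten; this step, one of those counted, lies inside that span. Given a further step of the class, the class's rule gives that step's reaction energy at B3LYP-D3(BJ)/def2-TZVP as the one at B3LYP-D3(BJ)/def2-SVP plus 8.8 kcal/mol, with a margin of 1.3 kcal/mol, that span's farthest reach from its median; the margin is on the shift between the two levels alone, not on how accurate either level is. Applied to this step, the rule turns -41.8 kcal/mol into -33.0 kcal/mol (plus 8.8 kcal/mol), against -33.3 kcal/mol at B3LYP-D3(BJ)/def2-TZVP; the difference, 0.3 kcal/mol, is inside the margin.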